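The forecaster's first thought goes to the two ends of this chain: `F[C:3](=[CH2:2])/[CH:8]=[CH:1]/CCC/[CH:5]=[CH:4]/Cl>>F[C:3]1=[CH:8][C@H:1]2CCC[C@@H:5]2[C@@H:4](Cl)[CH2:2]1`. The step drawn here, read from left to right, is an intramolecular Diels-Alder reaction. One end carries the diene unit C2, C3, C8 and C1, with the fluorine on C3. The other end carries the double bond C4-C5, with the chlorine on C4, and three methylene groups link C1 to C5. Two bonds form, C1-C5 and C2-C4. C3-C8 rises to a double bond, while C2-C3, C8-C1 and C4-C5 each drop to a single bond. The product has a six-membered ring carrying both halogens, fused to a five-membered ring.

The forecaster expected the two forming bonds to be unequal. It reasoned that the tether would pull C1 and C5 toward each other, so C1-C5 should be the shorter of the two and the more advanced. It argued that the chlorine could stabilize developing charge or radical character at C4, which should leave C2-C4 the longer one.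

For the energy, the forecaster judged that neither partner was strongly activated. It thought the fluorine on C3 would only mildly perturb the diene. It thought the chlorine on C4 would give the double bond a weak polarization, and it concluded that the barrier should sit near that of an unactivated case. The forecaster reasoned that the short tether would add some cost on top, since a trans closure of the three-carbon chain into a five-membered ring should be slightly less comfortable than the alternative. The forecaster expected the transition state to be central, with both bonds partly formed.

Now the calculation. How far apart are the reacting carbons at the saddle point? The calculation locates a trans saddle point with a single imaginary frequency of 507i cm-1. The optimised structure has C2-C4 at 2.28 Å at the transition state. The forecast of 2.35 Å for C2-C4 is 0.07 Å longer than the calculated value and counts as a hit. The bond that closes the five-membered ring comes in with C1-C5 at 2.19 Å. The forecast of 2.15 Å for C1-C5 is 0.04 Å shorter than the calculated value and counts as a hit. For scale, the path ends with C2-C4 at 1.53 Å at the product end of the path and C1-C5 at 1.54 Å.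

Lengths alone give only part of the picture. Bond orders are Wiberg bond orders in the IAO basis and charges are IAO charges, at B3LYP-D3(BJ)/def2-SVP. The new bonds carry C2-C4 with a bond order of 0.36 at the transition state and C1-C5 with a bond order of 0.36. Around the diene unit the bonds stand at C3-C8 with a bond order of 1.33, C2-C3 with a bond order of 1.47 and C8-C1 with a bond order of 1.47. The old double bond of the other end comes in as C4-C5 with a bond order of 1.49. C2-C4 has made 36% of its change in bond order, and C1-C5 has made 37% of its change in bond order. Of the stretching of the two forming bonds in the imaginary mode, C2-C4 makes up 60%. The path runs in one stage, and along the path C1-C5 and C2-C4 change together.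

Now the position of the saddle point on the path. The blind forecast that the transition state would be central does not hold: the saddle point is early.

Energies come last in these notes: what follows is electronic energy at ωB97M-V/def2-TZVP on geometries from B3LYP-D3(BJ)/def2-SVP in the gas phase, with each barrier counted from the reactant at its lowest located minimum, wherever nothing else is named. Across the whole step the calculation gives a reaction energy of -37.6 kcal/mol between the reactant and the product, each at its lowest located minimum, in electronic energy at ωB97M-V/def2-TZVP//B3LYP-D3(BJ)/def2-SVP in the gas phase. For the saddle point itself there is a barrier that comes to 32.4 kcal/mol above the reactant at its lowest located minimum, in electronic energy at ωB97M-V/def2-TZVP//B3LYP-D3(BJ)/def2-SVP in the gas phase. The blind forecast of 27.0 kcal/mol for the barrier in electronic energy above the reactant at its lowest located minimum at ωB97M-V/def2-TZVP//B3LYP-D3(BJ)/def2-SVP in the gas phase lies 5.4 kcal/mol under the calculated value.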